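`C[C:1](=[N:6]/N)/[C:9](C)=[CH:3]/N`

What does swapping the methyl group on C3 for an amino group do to this ring closure?

Start with the drawings. The amino member is `C[C:1](=[N:6]/N)/[C:9](C)=[CH:3]/N>>C[C:1]1=[C:9](C)[CH:3](N)[N:6]1N`, and the methyl member is `C[C:1](=[N:6]/N)/[C:9](C)=[CH:3]/C>>C[C:1]1=[C:9](C)[CH:3](C)[N:6]1N`. In both, C1 carries a methyl group and is double-bonded to N6. C9 also carries a methyl group and is double-bonded to C3. The amino group on N6 stands in both members. The amino member takes its name from the group on C3, and that group is the one thing that varies. C3 is itself a reacting atom: C3-N6 forms and closes a ring of four atoms, made up of C1, C9, C3 and N6. In the same step, C9-C3 drops to a single bond, C1-C9 rises to a double bond and C1-N6 drops to a single bond. In the closed ring, C3 holds its varied group and one hydrogen.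

The forecaster reasoned that the lone pair of the amino group on C3 would spread through C3 and C9 toward C1 and N6, and that this conjugation would lower the energy of the open chain. The methyl group was thought to offer only a weak effect of this kind. The forecaster expected C3 to turn tetrahedral during closure, and it reasoned that the conjugation would be largely lost by the transition state. The methyl reactant would have little to lose. The forecaster concluded that the methyl member would have the lower barrier, and it thought the amino member would pay a penalty for breaking up its conjugation. The forecaster guessed a size for that penalty too.

Unless something else is named, an energy here is an electronic energy at ωB97M-V/def2-TZVP on geometries from B3LYP-D3(BJ)/def2-SVP in the gas phase, and a barrier is counted from the minimum at the reactant end of the path. On the direction of the effect, the blind forecast that the methyl member would have the lower barrier does not hold: the barrier in electronic energy above the minimum at the reactant end of the path at ωB97M-V/def2-TZVP//B3LYP-D3(BJ)/def2-SVP in the gas phase for the amino member, 51.8 kcal/mol, is lower than that for the methyl member, 62.6 kcal/mol. The blind forecast of 3.0 kcal/mol for the gap by which the methyl member would lie below the other, both barriers taken in electronic energy above the minimum at the reactant end of the path at ωB97M-V/def2-TZVP//B3LYP-D3(BJ)/def2-SVP in the gas phase, came out 13.8 kcal/mol too large.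

From the methyl member to the amino member, the barrier in electronic energy above the minimum at the reactant end of the path at ωB97M-V/def2-TZVP//B3LYP-D3(BJ)/def2-SVP in the gas phase of the amino member lies 10.8 kcal/mol below that of the methyl member.

Now to the transition states, one member beside the other. The varied group stands on C3. The bond to ask about is C3-N6, the new bond at that atom. C3-N6 at the transition state of the methyl member, 2.23 Å, is longer than that bond at the transition state of the amino member, 2.17 Å.

Length is one way to look at a forming bond, and bond order is another. By bond order is meant the Wiberg bond order in the IAO basis, at B3LYP-D3(BJ)/def2-SVP. For C3-N6, the share of its change in bond order that C3-N6 has made at the transition state of the methyl member, 51%, and that at the transition state of the amino member, 46%, are about the same. Along the path, the transition state is central in both members.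

Where does each step end? Each closure finishes at its four-membered ring, here `CC1=C(C)N(N)C1N` and `CC1=C(C)N(N)C1C`. The reaction energy in electronic energy between the minima at the two ends of the path at ωB97M-V/def2-TZVP//B3LYP-D3(BJ)/def2-SVP in the gas phase for the methyl member, 16.2 kcal/mol, is lower than that for the amino member, 18.0 kcal/mol.

Does the C3-N6 distance at the transition state go along with the barrier in this pair?

In this pair the lower barrier in electronic energy above the minimum at the reactant end of the path at ωB97M-V/def2-TZVP//B3LYP-D3(BJ)/def2-SVP in the gas phase goes with the shorter C3-N6 distance at the transition state.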